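How high is the barrier for each of these six alkynes, and what goes along with it?

Good question, and we can begin with the drawing, taking the cyclopropyl member as our example: `COC(=O)[N-:4][N+:3](C)=[CH2:1].C1CC1[C:7]#[CH:2]>>COC(=O)[N:4]1[N:3](C)[CH2:1][CH:2]=[C:7]1C1CC1`. The partner common to all six, `[CH2:1]=[N+:3](C)[N-:4]C(=O)OC`, has a bare methylene at C1, a methyl group on N3 and a methoxycarbonyl group on N4. Each alkyne has a hydrogen on C2 and the varied group on C7. Two bonds form, C1-C2 and N4-C7. The product is a five-membered ring of two nitrogens and three carbons. In that ring, C2 and C7 are joined by a double bond, and C1-N3 has dropped from a double to a single bond.

What differs, then, is the group on C7, attached to the very carbon that N4 joins. Three members bring a six-membered ring: the 2-pyridyl member `[CH:2]#[C:7]c1ccccn1`, the 3-pyridyl member `[CH:2]#[C:7]c1cccnc1` and the 4-fluorophenyl member `[CH:2]#[C:7]c1ccc(F)cc1`. The cyclopropyl member brings a three-membered ring of carbons. In the 2-pyridyl group, the ring nitrogen stands next to the carbon bonded to C7. In the 3-pyridyl group, one ring carbon stands between them. The alkyne `[CH:2]#[C:7]B(OC)OC` has boron on C7, and boron bears two methoxy groups. In `[CH:2]#[C:7]COC`, a methylene stands between C7 and the oxygen.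

From the structures alone, one would expect the group on C7 to decide the barrier. The forecaster reasoned that C1-C2 would run ahead of N4-C7 and that C7 would take on partial negative charge. It argued that groups stabilising that charge would lower the barrier, and that saturated donors would raise it. The forecaster expected that the dimethoxyboryl member would be lowest, because the empty orbital on boron should soak up the charge. The forecaster judged that the 2-pyridyl member would come next, because charge could delocalise onto its ring nitrogen. The 3-pyridyl ring was expected to be a weaker activator, with the 4-fluorophenyl ring just behind it. Cyclopropyl should give a barrier above every aryl group, and methoxymethyl should give the highest of all.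

Now we can bring in the calculation. The level is ωB97M-V/def2-TZVP//B3LYP-D3(BJ)/def2-SVP in the gas phase, the energies are given in electronic energy and a barrier is counted from the separated molecules, unless something else is named.

The blind forecast that the barriers would rise in the order the dimethoxyboryl member, the 2-pyridyl member, the 3-pyridyl member, the 4-fluorophenyl member, the cyclopropyl member and the methoxymethyl member does not hold: in rising order of the barrier in electronic energy above the separated molecules at ωB97M-V/def2-TZVP//B3LYP-D3(BJ)/def2-SVP in the gas phase: the dimethoxyboryl member, 2.4 kcal/mol; the 2-pyridyl member, 4.3 kcal/mol, and the methoxymethyl member, 4.7 kcal/mol, about the same; the 3-pyridyl member, 6.1 kcal/mol, and the cyclopropyl member, 6.3 kcal/mol, and the 4-fluorophenyl member, 6.6 kcal/mol, about the same. Across the six, the calculation gives a range of 4.2 kcal/mol between the lowest and the highest value of the barrier in electronic energy above the separated molecules at ωB97M-V/def2-TZVP//B3LYP-D3(BJ)/def2-SVP in the gas phase in the series.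

For the step as a whole, in rising order of the reaction energy in electronic energy between the separate, relaxed molecules of the two sides at ωB97M-V/def2-TZVP//B3LYP-D3(BJ)/def2-SVP in the gas phase: the methoxymethyl member, -68.4 kcal/mol, and the 2-pyridyl member, -68.0 kcal/mol, about the same; the cyclopropyl member, -66.4 kcal/mol, and the 3-pyridyl member, -65.8 kcal/mol, and the 4-fluorophenyl member, -65.4 kcal/mol, about the same; the dimethoxyboryl member, -63.5 kcal/mol. Does the reaction energy go along with the barrier here?

Among the six members, in six of the eleven pairs that differ in both, the lower barrier in electronic energy above the separated molecules at ωB97M-V/def2-TZVP//B3LYP-D3(BJ)/def2-SVP in the gas phase goes with the lower reaction energy between the separate, relaxed molecules of the two sides, in the other five with the higher: the two do not go one way together.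

Now we turn to the transition state itself. The bond orders are of Wiberg's kind, in the IAO basis and the charges are IAO charges, at B3LYP-D3(BJ)/def2-SVP. The transition state is early in all six members. The optimised structures have C1-C2 at 2.09 Å and N4-C7 at 2.51 Å at the transition state of the dimethoxyboryl member, C1-C2 at 2.16 Å and N4-C7 at 2.48 Å at the transition state of the 2-pyridyl member and C1-C2 at 2.16 Å and N4-C7 at 2.51 Å at the transition state of the 3-pyridyl member. The other three have C1-C2 at 2.16 Å and N4-C7 at 2.53 Å at the transition state of the 4-fluorophenyl member, C1-C2 at 2.19 Å and N4-C7 at 2.42 Å at the transition state of the cyclopropyl member and C1-C2 at 2.21 Å and N4-C7 at 2.38 Å at the transition state of the methoxymethyl member. C1-C2 is further along than N4-C7 at the transition state of the dimethoxyboryl member, and C1-C2 is further along than N4-C7 at the transition state of the 2-pyridyl member. At the transition state of the 3-pyridyl member, C1-C2 is further along than N4-C7, and at the transition state of the 4-fluorophenyl member, N4-C7 is less advanced than C1-C2. Does the C1-C2 distance go along with the barrier?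

Among the six members, in five of the seven pairs that differ in both, the lower barrier in electronic energy above the separated molecules at ωB97M-V/def2-TZVP//B3LYP-D3(BJ)/def2-SVP in the gas phase goes with the shorter C1-C2 distance at the transition state, in the other two with the longer: the two do not go one way together; in four further pairs the barrier differs though that distance does not.

Now the N4-C7 distance.

Among the six members, in four of the seven pairs that differ in both, the lower barrier in electronic energy above the separated molecules at ωB97M-V/def2-TZVP//B3LYP-D3(BJ)/def2-SVP in the gas phase goes with the shorter N4-C7 distance at the transition state, in the other three with the longer: the two do not go one way together; in four further pairs the barrier differs though that distance does not.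

Now the charge on C7. The saddle points show C7 with a charge of -0.10 e at the transition state of the dimethoxyboryl member, C7 with a charge of 0.01 e at the transition state of the 2-pyridyl member and C7 with a charge of 0.03 e at the transition state of the cyclopropyl member.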